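Of the two bonds that close this ring, which one has come further at the transition state? We write the step on the board: `FC(F)(F)[C:6]#[N+:5][S-:8].C/[N:1]=[CH:3]/CCC#N>>C[N:1]1[C:6](C(F)(F)F)=[N:5][S:8][C@@H:3]1CCC#N`. As drawn, from left to right, this step is a 1,3-dipolar cycloaddition of a nitrile sulfide to an imine. Partner A is `FC(F)(F)[C:6]#[N+:5][S-:8]`, which bears N5, C6 and S8, and partner B is `C/[N:1]=[CH:3]/CCC#N`, which bears N1 and C3.

Let us read the drawing slowly. In partner A, C6 carries the trifluoromethyl group and is drawn with a triple bond to N5, and N5 carries S8. The formal charges are plus on N5 and minus on S8. In partner B, N1 carries a methyl group and is drawn with a double bond to C3. C3 carries one hydrogen and a chain of two methylene groups that ends in a cyano group, and no bond of that cyano group changes as drawn. Two bonds form: C6-N1 and S8-C3. N1-C3 drops to a single bond, and C6-N5 is drawn triple on the left and double on the right. The product drawn holds a five-membered ring.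

That leaves us with open questions. How long are the new bonds at the saddle point? How far has each come? Which partner gives electrons to the other? What does it cost to bend each partner into shape? How high is the climb, and where does the step end?

We begin with geometry. The optimised structure has lengths of 2.04 Å for C6-N1 and 3.19 Å for S8-C3 at the transition state, and it has a single imaginary frequency of 233i cm-1. Beside these on the board go C6-N1 measuring 1.39 Å at the product end of the path and S8-C3 measuring 1.87 Å.

We note that the bond orders are of Wiberg's kind, in the IAO basis and the charges are IAO charges, at B3LYP-D3(BJ)/def2-SVP. The calculation gives C6-N1 with a bond order of 0.30 at the transition state and S8-C3 with a bond order of 0.11. For the two multiple bonds of the partners we write C6-N5 with a bond order of 2.17 and N1-C3 with a bond order of 1.79. Now the progress of the new bonds: C6-N1 stands at 26% of its change in bond order, and S8-C3 stands at 11% of its change in bond order. So our opening question has its answer: at the transition state, C6-N1 is further along than S8-C3. Where does the saddle point lie between the two ends? On average the two forming bonds stand at 18% of their change in bond order at the transition state, and this is an early transition state.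

Next, the flow of electrons. Partner B has given up 0.16 e of charge at the transition state, and partner A has taken up 0.16 e of charge at the transition state. We look at the frontier orbitals as well, and here the gap from the HOMO of partner A to the LUMO of partner B at B3LYP-D3(BJ)/def2-SVP, 6.6 eV, is larger than the gap from the HOMO of partner B to the LUMO of partner A at B3LYP-D3(BJ)/def2-SVP, 5.4 eV.

Now we need energies: the level is ωB97M-V/def2-TZVP//B3LYP-D3(BJ)/def2-SVP in the gas phase, the energies are given in free energy (low modes after Grimme, 1 atm) and a barrier is counted from the separated molecules, unless something else is named. What does the bending cost each partner? The electronic distortion energy of partner B at B3LYP-D3(BJ)/def2-SVP in the gas phase, 2.5 kcal/mol, is smaller than that of partner A, 9.7 kcal/mol. Against this cost we set an electronic interaction energy of -17.3 kcal/mol between the two distorted partners at the transition state at B3LYP-D3(BJ)/def2-SVP in the gas phase.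

How high is the climb, then? The computed answer is a barrier of 13.6 kcal/mol in free energy (low modes after Grimme, 1 atm) above the separated molecules at ωB97M-V/def2-TZVP//B3LYP-D3(BJ)/def2-SVP in the gas phase. And where does the step end? The calculation closes with a reaction energy of -37.9 kcal/mol in free energy (low modes after Grimme, 1 atm) between the separate, relaxed molecules of the two sides at ωB97M-V/def2-TZVP//B3LYP-D3(BJ)/def2-SVP in the gas phase.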